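The triple bond of the alkyne `CC(C)[C:7]#[C:2]C` runs from C2, which bears a methyl group, to C7, which bears an isopropyl group. In the second alkyne, `COC(=O)C[C:7]#[C:2]C`, C2 again bears the methyl group, and C7 bears a (methoxycarbonyl)methyl group. Both alkynes meet the same azide, `Fc1ccc([N:8]=[N+:1]=[N-:4])cc1`, in which N8 bears the fluorophenyl ring and N4 is the terminal nitrogen. The step as drawn for the isopropyl member is `Fc1ccc([N:8]=[N+:1]=[N-:4])cc1.CC(C)[C:7]#[C:2]C>>CC(C)[c:7]1[n:4][n:1][n:8](-c2ccc(F)cc2)[c:2]1C`. N8-C2 forms and N4-C7 forms, and the ring closes as a triazole. The one change sits directly on C7, an atom that gains a bond.

What should this change do to the barrier? The forecaster reasoned that the ester group would pull the alkyne orbitals down a little and strengthen the interaction with N4. It expected the isopropyl group to raise those orbitals slightly and to put two methyl groups right beside the carbon that N4 must bond to. Both influences should point the same way. The forecaster concluded that the isopropyl member should have the higher barrier by a clear but not large gap.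

Energies are given in electronic energy at ωB97M-V/def2-TZVP//B3LYP-D3(BJ)/def2-SVP in the gas phase and a barrier is counted from the separated molecules, unless something else is named. On the order of the two members, the blind forecast that the (methoxycarbonyl)methyl member would have the lower barrier holds: the barrier in electronic energy above the separated molecules at ωB97M-V/def2-TZVP//B3LYP-D3(BJ)/def2-SVP in the gas phase for the isopropyl member, 20.2 kcal/mol, is higher than that for the (methoxycarbonyl)methyl member, 18.8 kcal/mol. The blind forecast of 1.5 kcal/mol for the gap by which the (methoxycarbonyl)methyl member would lie below the other, both barriers taken in electronic energy above the separated molecules at ωB97M-V/def2-TZVP//B3LYP-D3(BJ)/def2-SVP in the gas phase, came out 0.1 kcal/mol too large, which counts as a hit. Read from one member to the other, the barrier in electronic energy above the separated molecules at ωB97M-V/def2-TZVP//B3LYP-D3(BJ)/def2-SVP in the gas phase of the isopropyl member lies 1.4 kcal/mol above that of the (methoxycarbonyl)methyl member.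

Where on the path do the two saddle points stand, and what do the atoms of the new bonds carry there? The charges are IAO charges and the bond orders are of Wiberg's kind, in the IAO basis, at B3LYP-D3(BJ)/def2-SVP. The transition state is early in both members. The two members are about the same in the mean share of their change in bond order that the two forming bonds have made, the charge on N8, the charge on N4, the charge on C7 and the synchronicity, all at the transition state.

Which reacting atom remains? It is C2, the other end of the triple bond from the changed group. There, the charge on C2 at the transition state of the isopropyl member, -0.02 e, is more negative than that at the transition state of the (methoxycarbonyl)methyl member, 0.02 e.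

Where does each step end? Both end in the closed ring, and for these two products the reaction energy in electronic energy between the separate, relaxed molecules of the two sides at ωB97M-V/def2-TZVP//B3LYP-D3(BJ)/def2-SVP in the gas phase for the (methoxycarbonyl)methyl member, -73.6 kcal/mol, is lower than that for the isopropyl member, -70.7 kcal/mol.

How far does the gap between the barriers hang on the method? The barrier in electronic energy above the separated molecules at B3LYP-D3(BJ)/def2-SVP in the gas phase for the isopropyl member, 14.2 kcal/mol, is higher than that for the (methoxycarbonyl)methyl member, 12.9 kcal/mol.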